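What sits at the reacting atoms of `CC[N:1]=[N+:4]=[N-:5].FC(F)(F)Oc1ccc([C:6]#[N:3])cc1>>CC[n:1]1[n:4][n:5][n:3][c:6]1-c1ccc(OC(F)(F)F)cc1`? N1 is the end of the azide that bears the ethyl group, joined through its methylene carbon. N4, the middle nitrogen, carries the formal positive charge and bears no substituent. N5, the terminal nitrogen, carries the formal negative charge. In the other molecule, C6 is the carbon of the cyano group and is bonded to a benzene ring. N3 is the terminal nitrogen of that group. The benzene ring carries a trifluoromethoxy group at the para position to the cyano group.

As drawn, from left to right, this step is a 1,3-dipolar cycloaddition of an organic azide to a cyano group.

Which new bonds does the step make? N1-C6 forms between the ethyl-bearing end of the azide and the cyano carbon. N5-N3 forms between the terminal nitrogen of the azide and the cyano nitrogen.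

What shape do the reacting atoms take at the saddle point? There they form a ring of five atoms.

What is new in the product? It holds a tetrazole, a ring of five atoms as drawn, in which N1 bears the ethyl group and C6 bears the benzene ring. The azide's double bonds N1-N4 and N4-N5 and the triple bond C6-N3 of the cyano group now stand inside this ring, and the formal charges are gone.

Gas phase, electronic energies, barriers from the separated molecules; the geometries come from B3LYP-D3(BJ)/def2-SVP. 19.8 kcal/mol at B3LYP-D3(BJ)/def2-SVP, 24.1 kcal/mol at ωB97M-V/def2-TZVP: this step's barrier moves by +4.3 kcal/mol between the two. In its class 31 steps are computed alike, median move +5.5 kcal/mol; eight of ten moves range from +4.8 kcal/mol to +8.6 kcal/mol: this step lies under the lower end of that span. What to allow for on a next step of this class computed alike: 3.1 kcal/mol around the barrier at B3LYP-D3(BJ)/def2-SVP with the class's median added, as in eight of ten or more of these steps. Before anything is added, this step's two barriers stand 4.3 kcal/mol apart; adding the median gives 25.3 kcal/mol and leaves 1.2 kcal/mol: within the allowance; the allowance is the greater distance from the median to an end of the span, so a step past the end nearer the median may still lie within it. This step is not among the 31 steps counted.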